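I start with what sits on the reacting atoms. The first molecule is `C/[N+:3]([O-:7])=[CH:6]/c1ccc(F)cc1`. N3 carries a methyl group and O7, with a formal positive charge on N3 and a formal negative charge on O7. C6 is double-bonded to N3. C6 also carries one hydrogen and a fluorinated phenyl ring. The second molecule is `C[C:1]#[C:8]C(F)(F)F`. C1 and C8 share a triple bond. C1 carries a methyl group. C8 carries a trifluoromethyl group. That is enough to draw the fork.

The first molecule must attach through C6 and O7. The alkyne offers two different carbons, so there are exactly two ways to join the molecules. I take path 2 now: `C/[N+:3]([O-:7])=[CH:6]/c1ccc(F)cc1.C[C:1]#[C:8]C(F)(F)F>>C[N:3]1[O:7][C:1](C)=[C:8](C(F)(F)F)[C@H:6]1c1ccc(F)cc1`. Here C6-C8 forms and O7-C1 forms. The product is `C[C:1]1=[C:8](C(F)(F)F)[C@@H:6](c2ccc(F)cc2)[N:3](C)[O:7]1`. Its trifluoromethyl group stands on the ring carbon bonded to C6. Now path 1: `C/[N+:3]([O-:7])=[CH:6]/c1ccc(F)cc1.C[C:1]#[C:8]C(F)(F)F>>C[N:3]1[O:7][C:8](C(F)(F)F)=[C:1](C)[C@@H:6]1c1ccc(F)cc1`. Here C6-C1 forms and O7-C8 forms. The product is `C[C:1]1=[C:8](C(F)(F)F)[O:7][N:3](C)[C@H:6]1c1ccc(F)cc1`. Its trifluoromethyl group stands on the ring carbon bonded to O7. Each product holds a ring of five atoms. On either path C6-N3 drops to a single bond, and C1-C8 drops to a double bond. The starting structures are the same, and the fork lies in which alkyne carbon meets which end.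

Which way round should it go? The forecaster reasoned that the trifluoromethyl group would polarise the triple bond and make C1 the electrophilic end. The forecaster reasoned that O7 would be the nucleophilic end of its molecule. The forecaster thought that path 1 would mismatch both ends. The forecaster thought that the trifluoromethyl group beside C6 on path 2 would erode part of the electronic advantage. The forecaster expected that path 2 would have the lower barrier.

Unless the sentence names something else, read every energy as electronic energy at ωB97M-V/def2-TZVP on geometries from B3LYP-D3(BJ)/def2-SVP in the gas phase and every barrier as measured from the separated molecules. The blind forecast that path 2 would have the lower barrier holds: the barrier in electronic energy above the separated molecules at ωB97M-V/def2-TZVP//B3LYP-D3(BJ)/def2-SVP in the gas phase on path 2, 9.9 kcal/mol, is lower than that on path 1, 13.4 kcal/mol. As for the margin, the blind forecast of 1.5 kcal/mol for the gap by which path 2 would lie below the other, both barriers taken in electronic energy above the separated molecules at ωB97M-V/def2-TZVP//B3LYP-D3(BJ)/def2-SVP in the gas phase, came out 2.0 kcal/mol too small, which counts as a hit.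

I can commit to the energies now. Path 2 is favoured over path 1, of the paths computed, and the barrier in electronic energy above the separated molecules at ωB97M-V/def2-TZVP//B3LYP-D3(BJ)/def2-SVP in the gas phase of path 1 lies 3.5 kcal/mol above that of path 2.

Next I walk to each transition state. At either one the reacting atoms form a ring of five atoms. I need one convention for the bonds: bond orders are Wiberg bond orders in the IAO basis, at B3LYP-D3(BJ)/def2-SVP.

I take path 2 again. Its saddle point shows 2.24 Å for C6-C8 and 2.04 Å for O7-C1 at the transition state of path 2. How far have those two bonds come? C6-C8 has covered 30% of the way to its product bond order, and O7-C1 has covered 31% of the way to its product bond order. I compare the pair directly: at the transition state of path 2, O7-C1 and C6-C8 are about equally far along.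

Now the same questions for path 1. Its saddle point shows 2.23 Å for C6-C1 and 2.01 Å for O7-C8 at the transition state of path 1. And the progress of those bonds? C6-C1 has covered 33% of the way to its product bond order, and O7-C8 has covered 34% of the way to its product bond order.

Where do the two saddle points sit along their paths? The transition state is early in both paths.

I still have the product side to check. How do the two ring products compare with the separated molecules? The reaction energy in electronic energy between the separate, relaxed molecules of the two sides at ωB97M-V/def2-TZVP//B3LYP-D3(BJ)/def2-SVP in the gas phase on path 2, -53.1 kcal/mol, is lower than that on path 1, -46.3 kcal/mol.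

One last pair of barriers remains, taken on the geometry's own footing. The barrier in electronic energy above the separated molecules at B3LYP-D3(BJ)/def2-SVP in the gas phase on path 2, 5.7 kcal/mol, is lower than that on path 1, 9.2 kcal/mol.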